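Put yourself where the forecaster stood. It had the two structures, the bonds that change, the level and the medium, and you should picture it with nothing else on the desk: no energy, no distance, no bond order from the calculation. Here is what lay in front of it: `C/[N:2]=[CH:7]/[C:5](C(=O)C(F)(F)F)=[C:6](/C)[CH3:1]>>C[NH:2]/[CH:7]=[C:5](/C(=O)C(F)(F)F)[C:6](C)=[CH2:1]`. The step drawn here, read from left to right, is a [1,5] sigmatropic shift of hydrogen from a methyl group, cis to the imine carbon and facing the lone pair of nitrogen, to the nitrogen of a 1-azadiene, giving a dienamine.

What can you read off the drawing? H1 sits on the methyl carbon C1 in the reactant and on N2 in the product, so H1-C1 breaks and H1-N2 forms. Between those two ends runs a chain of five atoms: C1, C6, C5, C7 and N2. In the drawing C1-C6 rises to a double bond, C6-C5 drops to a single bond, C5-C7 rises to a double bond and C7-N2 drops to a single bond. C5 also carries a carbonyl group with a trifluoromethyl group on it, and N2 carries a methyl group.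

What did the forecaster make of that? The forecaster pictured a transition state with the hydrogen between C1 and N2 and the double bonds of the chain shifting by one position. The forecaster reasoned that the product would gain from its nitrogen lone pair pushing electron density through C7 and C5 into the carbonyl. It reasoned that the trifluoromethyl group would sharpen that gain. The forecaster thought that a hydrogen shift along an all-carbon chain would be costly. It reasoned that a nitrogen with a lone pair and a strongly downhill outcome should make this shift cheaper. The forecaster expected H1 to be nearly equidistant from C1 and N2. It expected both distances to be stretched, with H1-N2 slightly the longer. The forecaster concluded that the transition state would be central.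

Now let the calculation speak. What follows is electronic energy at ωB97M-V/def2-TZVP on geometries from B3LYP-D3(BJ)/def2-SVP in the gas phase, with each barrier counted from the reactant at its lowest located minimum, wherever nothing else is named. The climb comes out as a barrier of 22.3 kcal/mol above the reactant at its lowest located minimum, in electronic energy at ωB97M-V/def2-TZVP//B3LYP-D3(BJ)/def2-SVP in the gas phase. The blind forecast of 27.0 kcal/mol for the barrier in electronic energy above the reactant at its lowest located minimum at ωB97M-V/def2-TZVP//B3LYP-D3(BJ)/def2-SVP in the gas phase lies 4.7 kcal/mol over the calculated value. What of the whole step? The calculation arrives at a reaction energy of -6.6 kcal/mol between the reactant and the product, each at its lowest located minimum, in electronic energy at ωB97M-V/def2-TZVP//B3LYP-D3(BJ)/def2-SVP in the gas phase.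

Now follow H1 itself. It starts on C1, with an H1-C1 distance of 1.09 Å at the reactant end of the path. Move to the saddle point and the optimised structure has an H1-C1 distance of 1.35 Å at the transition state. The forecast of 1.38 Å for H1-C1 is 0.03 Å longer than the calculated value and counts as a hit. Look across at the nitrogen side of the same structure, where you find an H1-N2 distance of 1.36 Å. The forecast of 1.40 Å for H1-N2 is 0.04 Å longer than the calculated value and counts as a hit. Once the hydrogen has arrived, the path ends with an H1-N2 distance of 1.02 Å at the product end of the path.

What motion carries it across? The saddle point has a single imaginary frequency of 1656i cm-1. How is that motion shared? Of the stretching of the two forming and breaking bonds in the imaginary mode, H1-C1 makes up 46%. Of the stretching of the two forming and breaking bonds in the imaginary mode, H1-N2 makes up 54%. Is there anything on the way besides that one saddle point? The path runs in one stage.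

How far have the bonds got by then? Bond orders are Wiberg bond orders in the IAO basis and charges are IAO charges, at B3LYP-D3(BJ)/def2-SVP. Start with the charges, which you read atom by atom. The travelling hydrogen starts with a charge of 0.16 e on H1 at the reactant end of the path and reaches a charge of 0.22 e on H1 at the transition state. The carbon it leaves goes from a charge of -0.39 e on C1 at the reactant end of the path to a charge of -0.45 e on C1 at the transition state. The nitrogen it meets goes from a charge of -0.26 e on N2 at the reactant end of the path to a charge of -0.24 e on N2 at the transition state.

Now the bonds to the hydrogen: at the saddle point you find a bond order of 0.47 for H1-C1 and a bond order of 0.40 for H1-N2. At the C1 end of the chain the same structure has a bond order of 1.36 for C1-C6 and a bond order of 1.30 for C6-C5. Toward N2 it has a bond order of 1.23 for C5-C7 and a bond order of 1.64 for C7-N2. Now set the bonds to the hydrogen against where they began and where they end. H1-C1 has made 51% of its change in bond order. H1-N2 has made 45% of its change in bond order. The two forming and breaking bonds have made 48% of their change in bond order on average. The blind forecast that the transition state would be central holds: the saddle point is central.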